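As drawn, the two reactants `C[C:3](=O)[CH2:1][CH:9]=[O:5]` and `N[C:3](=O)[CH2:1][CH:9]=[O:5]` share a carbonyl carbon, C3, joined to the methylene carbon C1, and C1 is joined to the aldehyde carbon C9 with its oxygen O5. The methyl member carries a methyl group on C3, and the amino member carries an amino group there. The step in the methyl member is `C[C:3](=O)[CH2:1][CH:9]=[O:5]>>C[C:3](=O)[O:5][CH:9]=[CH2:1]`. C3-O5 forms and C3-C1 breaks, while C1-C9 rises to a double bond and C9-O5 drops to a single bond. The reacting atoms form a ring of four atoms at the transition state. The changed group sits on C3 itself, an atom that gains one bond and loses one.

What should that change do to the barrier? The forecaster reasoned that the amino group would give the reactant a large stabilisation, and that this would be largely lost once C3 carries two partial bonds. It also reasoned that the amino group would make C3 a weak electrophile. A methyl group should offer only mild donation, and the methyl reactant should have less to lose. The forecaster expected the methyl member to have the lower barrier, and it guessed a figure for the gap.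

Energies are given in electronic energy at ωB97M-V/def2-TZVP//B3LYP-D3(BJ)/def2-SVP in the gas phase, unless something else is named, and a barrier is counted from the minimum at the reactant end of the path. The blind forecast that the methyl member would have the lower barrier holds: the barrier in electronic energy above the minimum at the reactant end of the path at ωB97M-V/def2-TZVP//B3LYP-D3(BJ)/def2-SVP in the gas phase for the amino member, 68.5 kcal/mol, is higher than that for the methyl member, 55.1 kcal/mol. On the size of the gap, the blind forecast of 3.0 kcal/mol for the gap by which the methyl member would lie below the other, both barriers taken in electronic energy above the minimum at the reactant end of the path at ωB97M-V/def2-TZVP//B3LYP-D3(BJ)/def2-SVP in the gas phase, came out 10.4 kcal/mol too small. Set side by side, the barrier in electronic energy above the minimum at the reactant end of the path at ωB97M-V/def2-TZVP//B3LYP-D3(BJ)/def2-SVP in the gas phase of the amino member lies 13.4 kcal/mol above that of the methyl member.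

What has to be known about the two transition states? The charges are IAO charges and the bond orders are of Wiberg's kind, in the IAO basis, at B3LYP-D3(BJ)/def2-SVP. The group sits on C3, and the two bonds to ask about are C3-C1 and C3-O5. Which has come further in each member? C3-C1 is further along than C3-O5 at the transition state of the methyl member. Turning to the other member, at the transition state of the amino member, C3-O5 is less advanced than C3-C1. What of the remaining measures at the saddle point? The two members are about the same in the mean share of their change in bond order that the two forming and breaking bonds have made, the charge on C1, the charge on O5 and the synchronicity, all at the transition state. And the carbon that bears the group? The charge on C3 at the transition state of the methyl member, 0.48 e, is more negative than that at the transition state of the amino member, 0.53 e. Where on the path does the saddle point stand? The transition state is central in both members.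

Where does the step end? The reaction energy in electronic energy between the minima at the two ends of the path at ωB97M-V/def2-TZVP//B3LYP-D3(BJ)/def2-SVP in the gas phase for the amino member, 7.7 kcal/mol, is higher than that for the methyl member, 1.1 kcal/mol.

One check remains: how do the two barriers look with the method used for the geometries? The methyl member has a 53.5 kcal/mol barrier in electronic energy above the minimum at the reactant end of the path at B3LYP-D3(BJ)/def2-SVP in the gas phase for the methyl member. The amino member has a 66.9 kcal/mol barrier in electronic energy above the minimum at the reactant end of the path at B3LYP-D3(BJ)/def2-SVP in the gas phase for the amino member.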